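The propanoyl member is `CCC(=O)[C:1]1=[CH:7][O:9][C:3]1(C)C>>CCC(=O)[C:1]([CH:7]=[O:9])=[C:3](C)C`, and the acetoxymethyl member is `CC(=O)OC[C:1]1=[CH:7][O:9][C:3]1(C)C>>CC(=O)OC[C:1]([CH:7]=[O:9])=[C:3](C)C`. Taken from left to right as drawn, each of the two reactions is a four-electron ring opening of a 2H-oxete.

One group separates the two structures: a propanoyl group in the propanoyl member, an acetoxymethyl group in the acetoxymethyl member. Each left-hand side is a four-membered ring of C1, C7, O9 and C3, with the group on C1 and two methyl groups on C3. Each right-hand side is an open chain with no ring, in which C7 and O9 make up an aldehyde group on C1. The bonds differ in the same way in both members. O9-C7 and C1-C3 are single bonds on the left-hand side and double bonds on the right-hand side. C7-C1 is a double bond on the left-hand side and a single bond on the right-hand side. O9-C3 is lost, and this opens the ring. On both sides of each reaction, the changed group stands directly on C1, an atom whose bonds change, with C7 and C3 as the neighbouring atoms of its point of attachment. The propanoyl group is joined to C1 through its carbonyl carbon, the acetoxymethyl group through its methylene carbon.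

Lower means further towards the negative; at 1.0 kcal/mol or less apart, two reaction energies are too close to call; what is compared throughout is the electronic reaction energy in the gas phase; at neither level is a structure relaxed again: reactants and products stand as optimised at B3LYP-D3(BJ)/def2-SVP; either member's reaction energy is a difference between the reactant and the product, each at its lowest located minimum: right-hand side less left-hand side. Taken at B3LYP-D3(BJ)/def2-SVP, the reaction energy is -16.0 kcal/mol in the propanoyl member's case and -21.5 kcal/mol in the acetoxymethyl member's; the two differ by 5.5 kcal/mol, with the acetoxymethyl member the lower. The propanoyl member's reaction energy at B3LYP-D3(BJ)/def2-TZVP amounts to -16.6 kcal/mol, the acetoxymethyl member's to -22.0 kcal/mol; the acetoxymethyl member's reaction energy is the lower of the two, by 5.4 kcal/mol. On paper, the acetoxymethyl member's reaction forwards and the propanoyl member's backwards add up to an exchange, whose energy is the acetoxymethyl member's reaction energy less the propanoyl member's. The step from B3LYP-D3(BJ)/def2-SVP to B3LYP-D3(BJ)/def2-TZVP changes the reaction energy of the propanoyl member by -0.6 kcal/mol and that of the acetoxymethyl member by -0.5 kcal/mol; the difference was -5.5 kcal/mol and becomes -5.4 kcal/mol: a change of 0.1 kcal/mol. In this class, where 367 pairs of 263 reactions are counted, one reaction energy shifts by 0.9 kcal/mol and a pair's difference by 0.6 kcal/mol (median sizes); in eight pairs out of ten the difference changes by 1.2 kcal/mol at most; of 302 pairs with a lower member at B3LYP-D3(BJ)/def2-SVP, that member is still the lower at B3LYP-D3(BJ)/def2-TZVP in 285, the other one in none, and the call is too close in 17; this pair was itself counted for the class. In the case of one more pair from this class, take the difference at B3LYP-D3(BJ)/def2-TZVP to be its value at B3LYP-D3(BJ)/def2-SVP: within 1.2 kcal/mol of that value eight times out of ten; of the 302 ranked pairs the ranking survives in 285; single reaction energies are shifted more, but less than twice as much: 0.9 kcal/mol against 0.6 kcal/mol in the median; the counts compare one setting with the other and give no verdict on either level. The rule, applied to this pair, misses by 0.1 kcal/mol, within the 1.2 kcal/mol allowed; at B3LYP-D3(BJ)/def2-SVP as at B3LYP-D3(BJ)/def2-TZVP, the lower reaction energy belongs to the acetoxymethyl member.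

How often such an estimate holds was counted on some computed cases of the class; for further cases it may hold less often.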